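What could the forecaster see, and what was hidden from it? It saw the drawn structures, the list of bonds that change, and the method to be used. It saw no energy, no length and no bond order from the calculation.

The structures themselves say a good deal. The reactant is `[H]/N=[CH:9]/[C:1](C)(C)[C:5](=[O:2])[NH:3]C`. In it the quaternary carbon C1 carries two methyl groups, the imine carbon C9 and the carbonyl carbon C5. C5 in turn carries O2 and the amide nitrogen N3, which bears a methyl group and a hydrogen. The products are `C[C:1](C)=[C:5]=[O:2]` and `[H]/N=[CH:9]/[NH:3]C`. To get from one side to the other, N3-C9 forms, C1-C9 breaks and N3-C5 breaks. The atoms C1, C9, N3 and C5 close a ring of four at the transition state, and O2 stands outside that ring.

How did the forecast proceed from there? The forecaster reasoned that a ring of four reacting atoms gives poor orbital overlap, and that the old bonds would have to stretch considerably before the new nitrogen-carbon bond could pay anything back. It reasoned that the lone pair on the amide nitrogen could attack the imine carbon, so that the forming bond should help the process along. The forecaster thought that the two methyl groups would support the emerging ketene carbon and that conjugation would support the amidine. Against this the forecaster argued that the amide would give up its conjugation and that a strong carbon-carbon bond would have to go. A high barrier was therefore expected. For the geometry the forecaster pictured a new nitrogen-carbon bond already well formed and an amide bond moderately stretched, and it expected a transition state midway between the two ends.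

What has to be known next is the geometry of the saddle point. It is a genuine one, with a single imaginary frequency of 413i cm-1. How long is the new bond there? The optimised structure has N3-C9 at 1.59 Å at the transition state, on its way to N3-C9 at 1.36 Å at the product end of the path. On this distance, the blind forecast of 1.95 Å for N3-C9 at the transition state was 0.36 Å too long. And the amide bond that has to go? It starts with N3-C5 at 1.35 Å at the reactant end of the path and stands with N3-C5 at 1.55 Å at the transition state. The forecast of 1.85 Å for N3-C5 was 0.30 Å too long. The carbon-carbon bond of the ring completes the set, with C1-C9 at 1.52 Å at the reactant end of the path and C1-C9 at 1.85 Å at the transition state.

Lengths alone leave open how much bonding has changed hands. A convention is needed here: by bond order is meant the Wiberg bond order in the IAO basis, by charge the IAO charge. For the new bond, N3-C9 has made 62% of its change in bond order at the transition state. Of the two bonds that break, C1-C9 has made 41% of its change in bond order, and N3-C5 has made 38% of its change in bond order. Over the whole set, on average the three forming and breaking bonds stand at 47% of their change in bond order. Where on the path does that place the saddle point? The blind forecast that the transition state would be central holds: the transition state is central.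

How high does all this lie? A word on bookkeeping must come before any energy: energies are given in electronic energy at B3LYP-D3(BJ)/def2-SVP in the gas phase, unless something else is named, and a barrier is counted from the minimum at the reactant end of the path. Between the ends of the path the calculation finds a reaction energy in electronic energy between the minima at the two ends of the path at B3LYP-D3(BJ)/def2-SVP in the gas phase that comes to 33.0 kcal/mol. The climb to the saddle point comes out as a barrier of 71.9 kcal/mol in electronic energy above the minimum at the reactant end of the path at B3LYP-D3(BJ)/def2-SVP in the gas phase. As to that height, the blind forecast of 42.0 kcal/mol for the barrier in electronic energy above the minimum at the reactant end of the path at B3LYP-D3(BJ)/def2-SVP in the gas phase was 29.9 kcal/mol too low.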